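On seeing `O=[N+]([O-])c1cccc([C:1]2=[C:4](Cl)[C@H:8]3CC[C@@H:7]2[C:5]3=[O:3])c1>>[O+:3]#[C-:5].O=[N+]([O-])c1cccc([C:1]2=[CH:7]CC[CH:8]=[C:4]2Cl)c1`, the opening thought goes to the carbonyl carbon on the one-atom bridge of the ketone. C5 links the two bridgeheads C7 and C8 and carries O3 as its only other partner. The bicycle also holds a double bond between C1 and C4; C1 bears the nitrophenyl group and C4 bears the chlorine. C7 is bonded to C1, and C8 is bonded to C4. Two saturated carbons complete the framework between C7 and C8. Reading across to the right side, C8-C5 and C7-C5 break, so C5 departs with O3 as carbon monoxide. C8-C4 and C1-C7 rise to double bonds, C5-O3 rises to a triple bond, and C4-C1 drops to a single bond. What remains is a six-membered ring with two conjugated double bonds, and the nitrophenyl group and the chlorine stand on neighbouring carbons.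

As drawn, from left to right, this step is a cheletropic loss of carbon monoxide from a cyclic ketone to a diene.

The forecaster reasoned that this shift of one double bond into two conjugated ones was an orbitally allowed process. It thought that such a process should ease the breaking of two carbon-carbon bonds. The forecaster thought that the nitrophenyl group and the chlorine would lower the barrier further by lending diene character to the saddle point. It reasoned that the nitrophenyl group on C1 would support developing electron deficiency at C7 as C7-C5 stretched, a premise that is probably mistaken, since that group withdraws electrons and sits on the middle carbon of the allyl unit C7-C1-C4. On that premise, the forecaster expected weaker support from the chlorine on C4 for the side of C8. It therefore expected C7-C5 to be the longer of the two breaking bonds at the saddle point, and it expected C8-C5 to be the shorter. It reasoned that both bonds would have stretched past a normal single bond and would remain unsevered. The forecaster concluded that the saddle point should be central.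

The account now turns to the calculation, and to the height of the step. For every height that follows, energies are given in electronic energy at ωB97M-V/def2-TZVP//B3LYP-D3(BJ)/def2-SVP in the gas phase, unless something else is named, and a barrier is counted from the minimum at the reactant end of the path. The calculation puts the climb to the transition state at a barrier of 37.6 kcal/mol in electronic energy above the minimum at the reactant end of the path at ωB97M-V/def2-TZVP//B3LYP-D3(BJ)/def2-SVP in the gas phase. The blind forecast of 15.0 kcal/mol for the barrier in electronic energy above the minimum at the reactant end of the path at ωB97M-V/def2-TZVP//B3LYP-D3(BJ)/def2-SVP in the gas phase came out 22.6 kcal/mol too low. Across the whole step, the computed energies arrive at a reaction energy in electronic energy between the minima at the two ends of the path at ωB97M-V/def2-TZVP//B3LYP-D3(BJ)/def2-SVP in the gas phase that comes to 6.6 kcal/mol.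

Attention then moves from energies to the geometry of the bridge. On the side of the chlorine, the path starts from a C8-C5 distance of 1.55 Å at the reactant end of the path. The optimised saddle structure has a C8-C5 distance of 2.16 Å at the transition state. The forecast of 1.92 Å for C8-C5 came out 0.24 Å too short. On the side of the nitrophenyl group, the same two points of the path give a C7-C5 distance of 1.54 Å at the reactant end of the path and a C7-C5 distance of 2.05 Å at the transition state. For this bond, the forecast of 2.20 Å for C7-C5 came out 0.15 Å too long, which counts as a hit. Side by side, C7-C5 at the transition state, 2.05 Å, is shorter than C8-C5, 2.16 Å. The forecast that C7-C5 would be the longer of the two does not hold.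

A second description of the same structure comes from its electrons, and here the bond orders are of Wiberg's kind, in the IAO basis and the charges are IAO charges, at B3LYP-D3(BJ)/def2-SVP. The two breaking bonds appear as C8-C5 with a bond order of 0.36 at the transition state and C7-C5 with a bond order of 0.42. The framework of the ring around them has C8-C4 with a bond order of 1.39, C1-C7 with a bond order of 1.33 and C4-C1 with a bond order of 1.33. The departing carbonyl unit shows C5-O3 with a bond order of 2.24. The bridge carbon itself carries a charge of 0.40 e on C5 at the reactant end of the path and then a charge of 0.19 e on C5 at the transition state.

Along the path the bonds change in one stage. C8-C5 stands at 60% of its change in bond order at the transition state, and C7-C5 stands at 54% of its change in bond order. On average the two breaking bonds stand at 57% of their change in bond order. As to where this structure stands along the path, the blind forecast that the transition state would be central holds: the saddle point is central.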